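`[CH:2]#[N+:4][CH2-:1].COC[C:3]#[CH:8]>>COC[C:3]1=[CH:8][CH:2]=[N:4][CH2:1]1`

`[CH:2]#[N+:4][CH2-:1].CC[C:3]#[CH:8]>>CC[C:3]1=[CH:8][CH:2]=[N:4][CH2:1]1`

The pair shown is made of two reactions of a single class: each time, from left to right as drawn, a 1,3-dipolar cycloaddition of a nitrile ylide to an alkyne.

Both the methoxymethyl member and the ethyl member have the same nitrile ylide on the left-hand side: C2 triply bonded to the positively charged N4, which also carries the negatively charged methylene carbon C1. Its partner in each is an alkyne with the triple bond C3-C8, hydrogen on C8 and the varied group on C3. The right-hand side of each is a single uncharged five-membered ring. Two bonds are new there, C2-C8 and C1-C3. The two triple bonds of the left-hand side are gone: C3-C8 is drawn double on the right-hand side, and so is the carbon-nitrogen bond of the ylide. The one group changed is methoxymethyl in the methoxymethyl member and ethyl in the ethyl member. On both sides it stands directly on C3, an atom whose bonds change, and on the right-hand side that atom is the ring carbon joined to C1 and C8.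

Neither the kind of energy nor the medium changes: each number is an electronic reaction energy in the gas phase; at neither level is a structure relaxed again: reactants and products stand as optimised at B3LYP-D3(BJ)/def2-SVP; reaction energies are ranked with their signs, the more negative being the lower, and not ranked at 1.0 kcal/mol or less apart; both reaction energies are defined alike: the difference between the separate, relaxed molecules of the two sides, with the left-hand side subtracted.

At B3LYP/def2-SVP the reaction energy of the methoxymethyl member is -88.8 kcal/mol and that of the ethyl member -86.9 kcal/mol; the two differ by 1.9 kcal/mol, with the methoxymethyl member the lower.

Taken at B3LYP-D3(BJ)/def2-SVP, the reaction energy is -94.3 kcal/mol in the methoxymethyl member's case and -92.3 kcal/mol in the ethyl member's; the difference comes to 2.0 kcal/mol, and the lower value belongs to the methoxymethyl member.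

The difference, the ethyl member's reaction energy less the methoxymethyl member's, is what a formal exchange would cost or give: the ethyl member's reaction forwards together with the methoxymethyl member's backwards.

The step from B3LYP/def2-SVP to B3LYP-D3(BJ)/def2-SVP changes the reaction energy of the methoxymethyl member by -5.5 kcal/mol and that of the ethyl member by -5.4 kcal/mol; with its sign, the difference is +1.9 kcal/mol before and +2.0 kcal/mol after the change, 0.1 kcal/mol apart.

The count for this class covers 330 pairs built from 305 reactions: the median shift of a reaction energy is 7.0 kcal/mol in size, the median change of a difference 0.7 kcal/mol; eight in ten differences change by 1.4 kcal/mol or less; a lower member can be named at B3LYP/def2-SVP in 218 pairs: at B3LYP-D3(BJ)/def2-SVP the same member is lower in 161, the other in 1, and the call is too close in 56; the pairs counted for the class include this pair.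

For one more pair from the class, the difference at B3LYP-D3(BJ)/def2-SVP can be put equal to the one at B3LYP/def2-SVP, a rule that is off by 1.4 kcal/mol or less eight times out of ten; of the 218 ranked pairs the ranking survives in 161; one reaction energy alone shifts by 7.0 kcal/mol in the median, at least double the 0.7 kcal/mol of a difference; what is measured is the change of level, not the error of either level.

For this pair the rule is off by 0.1 kcal/mol, a miss within the 1.4 kcal/mol that covers eight pairs in ten; the ranking is the same both times: the methoxymethyl member lies lower at B3LYP/def2-SVP and at B3LYP-D3(BJ)/def2-SVP.

How often such an estimate holds was counted on some computed cases of the class; for further cases it may hold less often.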